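Look at the reaction on the board with me: `c1(cc2nccc(c2cc1)N1CC[N:6](CC1)[CH2:1]c1nc(on1)C1CCCC1)-c1ccncc1.C1(=O)c2ccccc2C([N:5]1[O:3])=O>>c1cnc2cc(-c3ccncc3)ccc2c1N1CC[N:6]([CH:1]c2nc(on2)C2CCCC2)CC1.[OH:3][N:5]1C(=O)c2ccccc2C1=O`. What struck the forecaster first? The forecaster thought the carbon-hydrogen bond at C1 would be unusually weak. The drawing shows a hydrogen atom transfer to the phthalimide N-oxyl radical. The forecaster saw the drawings, the changing bonds, the method and what was asked, and no number.

What would make that bond so weak? The forecaster reasoned that the radical left at C1 would be stabilised from both sides. The N6 lone pair should donate into the half-filled orbital, and the oxadiazole should accept and spread the spin. The forecaster concluded that the step should be clearly exothermic.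

How high should the barrier be, then? The forecaster argued that the electrophilic oxyl would draw charge from the substrate at the transition state, and that N6 would accommodate this charge well. The oxadiazole was thought to take back part of that benefit. What would keep the barrier from vanishing? Aligning the breaking bond with the nitrogen lone pair should cost something, and loosening the contacts between the partners should cost something too. The forecaster also assumed a real intrinsic barrier, since the hydrogen would have to move between two heavy atoms with reorganisation.

Which lengths would you write down for the transition state? The forecaster expected it to be somewhat early because the step should release energy. H1 should sit between C1 and O3, slightly nearer the carbon.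

Now turn to the calculation. The scale is gas-phase electronic energy, from the complex of the two partners. The origin of both geometries and energies is a neural network potential, OrbMol v2. The potential imitates ωB97M-V with def2-TZVPD. Electronic energies were corrected by a small network trained on related steps at the potential's target DFT level.

How high is the climb? The calculation yields a 15.5 kcal/mol barrier. The blind forecast of 7.0 kcal/mol for the barrier lay 8.5 kcal/mol too low. On the energy side, next comes an energy change of -3.0 kcal/mol, from one end of the path to the other, where the products stay together as one complex. Only one starting conformer and arrangement of the partners was followed.

What of the bonds beside the reacting atoms? On the nitrogen side of C1 you see N6-C1 at 1.45 Å at the path's start, N6-C1 at 1.40 Å at the saddle and N6-C1 at 1.36 Å at the product end. In the oxyl group you see N5-O3 at 1.25 Å at the reactant end, N5-O3 at 1.32 Å in the transition structure and N5-O3 at 1.36 Å at the path's end.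

Now the bond that breaks: the optimised structures have C1-H1 measuring 1.10 Å in the path's first minimum and C1-H1 at 1.25 Å in the transition structure. The forecast of 1.25 Å for C1-H1 proved right to the printed digit. And the bond that forms? Here you have H1-O3 at 0.98 Å at the path's end and H1-O3 at 1.37 Å in the transition structure. The guess of 1.30 Å for H1-O3 turned out 0.07 Å too short. Zero-point energy is not part of the electronic energies, while a hydrogen moves in this step.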